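Notes to self on what "the barrier" means for one saddle point. Start with the drawings. The dipole is `[CH2:5]=[N+:9]=[N-:1]`: a methylene end C5, the central nitrogen N9 with the formal plus charge, the terminal nitrogen N1 with the formal minus charge. The alkene is `CO/[CH:2]=[CH:4]/[N+](=O)[O-]`: C2 carries the methoxy group, C4 carries the nitro group. In the product `CO[C@H:2]1[CH2:5][N:9]=[N:1][C@@H:4]1[N+](=O)[O-]` two bonds are new: C5-C2 forms and N1-C4 forms. The reacting atoms make a ring of five atoms at the transition state.

The forecaster reasoned that the nitro group pulls density out of the alkene, so that C2 should be the position that the carbon end of the dipole attacks. The forecaster thought that the methoxy group donates back and, mistakenly, that it would partly undo this polarisation; in fact it pushes density towards C4 and reinforces the polarisation, though it does make the alkene less electrophilic overall. The barrier was therefore expected to lie above that of a plain nitroalkene, but it should stay below that of an unactivated alkene. For the reaction energy the forecaster argued that two pi bonds would be traded for two sigma bonds. It reasoned that the conjugation given up in the product should take something off the energy released.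

Convention before any value: what follows is electronic energy at ωB97M-V/def2-TZVP on geometries from B3LYP-D3(BJ)/def2-SVP in the gas phase wherever nothing else is named, with each barrier counted from the separated molecules. For this saddle point the calculation finds a barrier in electronic energy above the separated molecules at ωB97M-V/def2-TZVP//B3LYP-D3(BJ)/def2-SVP in the gas phase that comes to 14.4 kcal/mol. The blind forecast of 13.0 kcal/mol for the barrier in electronic energy above the separated molecules at ωB97M-V/def2-TZVP//B3LYP-D3(BJ)/def2-SVP in the gas phase lies 1.4 kcal/mol under the calculated value and counts as a hit. On the two sides of the equation there is a reaction energy of -31.5 kcal/mol in electronic energy between the separate, relaxed molecules of the two sides at ωB97M-V/def2-TZVP//B3LYP-D3(BJ)/def2-SVP in the gas phase. About that quantity, the blind forecast of -37.0 kcal/mol for the reaction energy in electronic energy between the separate, relaxed molecules of the two sides at ωB97M-V/def2-TZVP//B3LYP-D3(BJ)/def2-SVP in the gas phase lies 5.5 kcal/mol under the calculated value.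

Now the kinds of energy, one after another. Zero-point energy comes in as follows: going from electronic energy to electronic energy with zero-point energy at B3LYP-D3(BJ)/def2-SVP in the gas phase raises the barrier, counted from the separated molecules, by 1.5 kcal/mol. The enthalpy of activation is the enthalpy of the saddle point minus that of the reactants, meaning electronic energy plus zero-point and thermal terms. Here going from electronic energy to enthalpy at B3LYP-D3(BJ)/def2-SVP in the gas phase moves the barrier, counted from the separated molecules, by 0.7 kcal/mol, which counts as about the same. The free-energy version is a barrier in free energy (harmonic, 1 atm) above the separated molecules at ωB97M-V/def2-TZVP//B3LYP-D3(BJ)/def2-SVP in the gas phase that comes to 27.6 kcal/mol. With the other treatment of the low modes I get a barrier in free energy (low modes after Grimme, 1 atm) above the separated molecules at ωB97M-V/def2-TZVP//B3LYP-D3(BJ)/def2-SVP in the gas phase that comes to 27.8 kcal/mol. Changing the standard state leaves a barrier in free energy (harmonic, 1 M) above the separated molecules at ωB97M-V/def2-TZVP//B3LYP-D3(BJ)/def2-SVP in the gas phase that comes to 25.7 kcal/mol.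

Then the level, same geometries throughout: on the geometries optimised at B3LYP-D3(BJ)/def2-SVP, the saddle point's and those of the minima on both sides, the barrier in electronic energy above the separated molecules in the gas phase comes to 11.6 kcal/mol at B3LYP-D3(BJ)/def2-SVP, 9.5 kcal/mol at B3LYP-D3(BJ)/6-31G(d), 13.9 kcal/mol at ωB97X-D/6-311+G(d,p) and 14.4 kcal/mol at ωB97M-V/def2-TZVP. Seen as shifts, set against B3LYP-D3(BJ)/def2-SVP, B3LYP-D3(BJ)/6-31G(d)//B3LYP-D3(BJ)/def2-SVP lowers the barrier, counted from the separated molecules, by 2.1 kcal/mol, both in electronic energy in the gas phase. And for the other functional, set against B3LYP-D3(BJ)/def2-SVP, ωB97X-D/6-311+G(d,p)//B3LYP-D3(BJ)/def2-SVP raises the barrier, counted from the separated molecules, by 2.3 kcal/mol, both in electronic energy in the gas phase.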